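Which groups stand around the reacting atoms in `c1(OC)cc(OC)c2c(C)c(/[CH:10]=[N:1]/c3ccc(F)cc3)oc2c1C#N.[OH:3][C:5](=O)[C@H]1[N:11]([C:7]2CCOC[CH:9]=2)CCC1>>[O-:3][C:5](=O)[C@@H]1CCC/[N+:11]1=[C:7]1\CCOC[C@@H:9]1[C@H:10](c1c(c2c(c(c(cc2OC)OC)C#N)o1)C)[NH:1]c1ccc(cc1)F`? In the substrate, C10 is double-bonded to N1 and carries one hydrogen. N1 bears a para-fluorophenyl ring. C10 is attached to a carbon of the furan ring, and that carbon has the ring oxygen on one side and a methyl-bearing carbon on the other. The fused benzene ring carries two methoxy groups and a cyano group.

What stands opposite C10 in the second molecule? In the pyranone proline enamine, C9 carries one hydrogen and a double bond to C7, and C7 bears N11. The ring carbon next to N11 holds the acid group, with C5 as its carbon and H3 on O3.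

Which bonds change between the two sides as drawn? C10-C9 forms, N1-H3 forms and H3-O3 breaks. C7-C9 becomes single, N11-C7 becomes a double bond and C10-N1 turns into a single bond. The product has a formal positive charge on N11 and a formal negative charge on O3. What happens here is an addition of a proline enamine to an imine.

How high is the saddle point? As for its height, values are gas-phase electronic energy, measured from the isolated molecules, unless noted. The neural network potential OrbMol v2 supplied energies and structures. The saddle point of this step has a barrier of 3.0 kcal/mol in electronic energy above the separated molecules. The barrier is that of one starting conformer.

What does a change in the kind of energy do to that number? Treating low modes after Grimme places the entropy of each vibration between that of a harmonic oscillator and that of a free rotor, the closer to the rotor the softer the vibration, while zero-point energy and enthalpy stay harmonic. The barrier measured from the separate molecules grows by 17.8 kcal/mol as free energy (low modes treated after Grimme, 298 K, 1 atm) replaces electronic energy. The saddle point then has a barrier of 20.8 kcal/mol in free energy above the separate molecules.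

From where is the barrier counted, and how far apart do the two possible zeros lie? The same saddle point also has a barrier of 18.3 kcal/mol in electronic energy above the two partners' complex. From the complex of both partners the electronic barrier is 15.3 kcal/mol higher than from the isolated molecules. In free energy it has a barrier of 19.8 kcal/mol in free energy above the complex of the two partners.

Where does the step lead? This step has a -1.0 kcal/mol reaction energy in electronic energy between the two end minima (from the complex, not from the separate molecules). The potential was built to copy ωB97M-V in def2-TZVPD. One shift fitted to DFT on related steps lowered the energy of the saddle point by three tenths of a kcal/mol.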